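`CO[Si](OC)(OC)[C:6](/[CH:2]=[CH:5]\[CH:1]=[CH2:8])=[O:7]`

The bond to make is C8-O7, and the bonds to rewrite run along the chain from C8 to O7: read them off `CO[Si](OC)(OC)[C:6](/[CH:2]=[CH:5]\[CH:1]=[CH2:8])=[O:7]>>CO[Si](OC)(OC)[C:6]1=[CH:2][CH:5]=[CH:1][CH2:8][O:7]1`. The step drawn here, read from left to right, is a 6 pi electrocyclic ring closure. What stands on the left? `[CH2:8]=[CH:1]/[CH:5]=[CH:2]\[C:6](=[O:7])[Si](OC)(OC)OC` is an acylsilane: C6 is a carbonyl carbon, double-bonded to O7 and carrying a trimethoxysilyl group, and it is joined to a four-carbon chain C2, C5, C1, C8 that ends in a methylene group at C8. The double bond between C2 and C5 is drawn cis, with C6 and C1 on the same side of it. And on the right? `CO[Si](OC)(OC)[C:6]1=[CH:2][CH:5]=[CH:1][CH2:8][O:7]1` is a six-membered ring of O7, C6, C2, C5, C1 and C8, with oxygen as its one heteroatom. Which bond is new, then? C8-O7 forms, and this closes the ring, with the methylene end C8 now bound to the former carbonyl oxygen. Which bonds are gone? You can look for a pair of atoms that loses its connection, and you will find none, as every change elsewhere is a change of drawn order. C6-O7 drops to a single bond, C8-C1 drops to a single bond, and C5-C2 drops to a single bond. C1-C5 rises to a double bond, and C2-C6 rises to a double bond. Throughout this class one molecule becomes another; for both reaction energies the reactant side's energy is taken off the product side's: a difference between the reactant and the product, each at its lowest located minimum; everything here is at B3LYP-D3(BJ)/def2-SVP in the gas phase, the geometries and harmonic frequencies too. This step's reaction energy: -5.3 kcal/mol in electronic energy, -3.5 kcal/mol with zero-point energy; the correction is +1.8 kcal/mol. Every vibration keeps some energy even at absolute zero, its zero-point energy; as many molecules leave as entered, and what changes is how stiff the vibrations are. Leaving the class aside and counting all 14,077 computed steps in which one molecule becomes another, none larger than 26 non-hydrogen atoms, the corrections have their median at 0.0 kcal/mol; -0.9 kcal/mol to +1.8 kcal/mol holds four in five; where no class is known, nothing is added to the electronic reaction energy; keep a margin of 1.8 kcal/mol. In this one class 178 steps are counted: median correction +1.9 kcal/mol, four fifths of them between +1.6 kcal/mol and +2.1 kcal/mol; this step's own correction lies inside that range. To estimate the reaction energy with zero-point energy of a further step of this class, add 1.9 kcal/mol to its electronic reaction energy and allow 0.3 kcal/mol (how far that range reaches from its median); neither margin says how accurate a reaction energy is at this level: each measures the spread of the correction. On this step the coarser rule adds nothing: -5.3 kcal/mol against -3.5 kcal/mol computed, 1.8 kcal/mol apart, inside the coarser rule's margin of 1.8 kcal/mol. Worked with the class's median, -5.3 kcal/mol plus 1.9 kcal/mol comes to -3.4 kcal/mol, 0.1 kcal/mol from the computed -3.5 kcal/mol, inside the class's margin of 0.3 kcal/mol; the nearer estimate is the class's.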